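What can be read off the drawing comes first: `COC(OC)/[C:7]([CH:5]=[CH2:6])=[CH:2]/[C:9](C)=[C:4]=O>>COC(OC)[C:7]1=[CH:5][CH2:6][C:4](=O)[C:9](C)=[CH:2]1`. C4 is the ketene carbon, doubly bonded to oxygen and to C9, and C9 carries a methyl group. C6 is the methylene end of a vinyl group on C7, and C7 also carries a dimethoxymethyl group. C2 bears one hydrogen and links C7 to C9. The step drawn here, read from left to right, is a six-electron ring closure of a dienylketene to a cyclohexa-2,4-dienone.

The drawing demands one new bond, C4-C6. In the same step C9-C2 rises to a double bond and C7-C5 rises to a double bond. C4-C9 drops to a single bond, C2-C7 drops to a single bond and C5-C6 drops to a single bond. The drawing leaves the rest open. How close must the two ends come, how much of the new bond exists by then, and what happens to the bonds around the ring?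

The saddle point has C4-C6 measuring 2.24 Å at the transition state, and the closed ring has C4-C6 measuring 1.53 Å at the product end of the path. To put that in terms of bonding, by bond order is meant the Wiberg bond order in the IAO basis, by charge the IAO charge, at B3LYP-D3(BJ)/def2-SVP. The saddle point holds C4-C6 with a bond order of 0.26 at the transition state, and C4-C6 has made 25% of its change in bond order. Around the ring, the optimised structure has C4-C9 with a bond order of 1.44, C2-C7 with a bond order of 1.54 and C5-C6 with a bond order of 1.63, along with C9-C2 with a bond order of 1.26 and C7-C5 with a bond order of 1.22.

Does charge shift on the two closing atoms? C4 carries 0.43 e on C4 at the reactant end of the path and 0.39 e on C4 at the transition state. C6 carries -0.29 e on C6 at the reactant end of the path and -0.32 e on C6 at the transition state.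

Where on the path does this structure lie, and is there any intermediate stop? The transition state is early, and the path runs in one stage.

What remains is the energy, and barriers are counted from the reactant at its lowest located minimum; unless something else is named they are given in electronic energy, in the gas phase, at ωB97M-V/def2-TZVP//B3LYP-D3(BJ)/def2-SVP. How high is the climb? The calculation gives a barrier of 10.1 kcal/mol in electronic energy above the reactant at its lowest located minimum at ωB97M-V/def2-TZVP//B3LYP-D3(BJ)/def2-SVP in the gas phase. And where does the step end? It ends at a reaction energy of -32.7 kcal/mol in electronic energy between the separate, relaxed molecules of the two sides at ωB97M-V/def2-TZVP//B3LYP-D3(BJ)/def2-SVP in the gas phase.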